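The structures of `C[SiH:1](C)[C@H:5]1[CH:9]=[CH:2][CH:8]=[C:7]1c1ccccc1>>C[SiH:1](C)[C@@H:9]1[CH:5]=[C:7](c2ccccc2)[CH:8]=[CH:2]1` place two groups at the reacting atoms: a dimethylsilyl group on C5, its silicon Si1 bearing two methyl groups and one hydrogen, and a phenyl group on C7, the ring neighbour of C5. The ring as drawn is a cyclopentadiene of five carbons, which run C5, C9, C2, C8, C7 and back to C5. C5 is its one saturated carbon, and it stands between C7 and C9. One ring double bond joins C9 and C2, the other joins C8 and C7, and C2-C8 is the single bond that links the two.

On the right of the arrow the same five carbons appear with the silicon on C9. C9 is now the saturated ring carbon, and C5 stands in a double bond to C7. The phenyl group stays on C7, so the carbon bearing it is now one atom removed from the carbon bearing silicon. Each of C5 and C9 bears one hydrogen on both sides of the arrow, and no hydrogen changes its place. The two methyl groups and the phenyl group keep their attachments.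

The change is therefore the passage of the dimethylsilyl group from C5 to its other ring neighbour, C9. Si1-C9 forms and Si1-C5 breaks. The ring still holds two double bonds, but they are not the same two: C5-C7 rises to a double bond, C2-C8 rises to a double bond, C9-C2 drops to a single bond and C8-C7 drops to a single bond. How high is the barrier to this passage of silicon from one ring carbon to the next?

Energies are electronic, at B3LYP-D3(BJ)/def2-SVP; the barrier is counted from the minimum at the reactant end of the path; each number in a solvent rests on single points at the gas-phase geometries and is set against the gas phase; 0.5 kcal/mol or less counts as about the same. The calculation gives a barrier of 14.8 kcal/mol in the gas phase. With the conductor-like model, acetonitrile lowers the barrier by 0.1 kcal/mol; toluene lowers it by 0.1 kcal/mol: both count as about the same as in the gas phase. With SMD, acetonitrile lowers the barrier by 0.2 kcal/mol; toluene lowers it by 0.1 kcal/mol: both count as about the same as in the gas phase. For each solvent the two continuum models, the conductor-like one and SMD, give barriers within 0.5 kcal/mol of each other. Charges are IAO charges. The labelled atoms are the silicon Si1 and the ring carbons C5, C9, C2, C8 and C7 as drawn: at Si1, Si1-C9 forms and Si1-C5 breaks, and in the ring C5-C7 rises to a double bond, C2-C8 rises to a double bond, C9-C2 drops to a single bond and C8-C7 drops to a single bond. The labelled atoms bear about as much charge, whatever its sign, at the transition state as at the reactant end of the path. Of every 100 steps computed alike whose labelled atoms bear about as much charge, signs aside, at the transition state, acetonitrile in the conductor-like model lowers the barrier in 46, leaves it about the same in 36 and raises it in 18: this step is one of the 36 with about the same barrier; in SMD acetonitrile leaves this step's barrier about the same.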